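`[CH3:1][OH:3].COC/[N:7]=[CH:6]/c1ccccc1>>[CH2:1]=[O:3].COC[NH:7][CH2:6]c1ccccc1`

`[CH3:1][OH:3].CCC/[N:7]=[CH:6]/c1ccccc1>>[CH2:1]=[O:3].CCC[NH:7][CH2:6]c1ccccc1`

Taken from left to right as drawn, the one reaction is an uncatalysed transfer of two hydrogens from an alcohol to an imine and so is the other.

The single change between the two reactions lies in the group on N7: the methoxymethyl member carries a methoxymethyl group there, the propyl member a propyl group. On the left-hand side of each reaction stand methanol, with H1 on C1 and H3 on O3, and an imine, whose C6 is doubly bonded to N7 and carries a phenyl ring. On the right-hand side stand formaldehyde and a secondary amine, a benzylamine bearing the varied group on its nitrogen. In both members the right-hand side has two new bonds, H1-C6 and H3-N7. Two bonds of the left-hand side are gone, H1-C1 and O3-H3. C1-O3 rises to a double bond, and C6-N7 drops to a single bond. The varied group sits on N7, an atom whose bonds change, on both sides of each reaction, joined to it through a methylene carbon. In the methoxymethyl group this carbon bears an oxygen with a methyl group; in the propyl group it bears an ethyl chain. That oxygen and the matching carbon of the ethyl chain stand one atom further off from N7.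

Only the medium changes; the reaction energies stay electronic and at B3LYP-D3(BJ)/def2-SVP; a reaction energy is, for both members, the difference between the separate, relaxed molecules of the two sides, left-hand side subtracted from right-hand side; which member has the lower, that is the more negative, reaction energy is said only for differences above 1.0 kcal/mol; reactants and products keep their gas-phase structures, and the solvent model is applied to these in a single-point calculation.

The methoxymethyl member has a reaction energy of 0.4 kcal/mol in the gas phase, the propyl member one of 3.5 kcal/mol: the methoxymethyl member is lower in reaction energy by 3.1 kcal/mol.

In a conductor-like polarizable continuum model of acetonitrile the reaction energy of the methoxymethyl member is 1.3 kcal/mol and that of the propyl member 4.6 kcal/mol; the difference comes to 3.3 kcal/mol, and the lower value belongs to the methoxymethyl member.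

Run the propyl member's reaction forwards and the methoxymethyl member's backwards, on paper: the energy of that exchange is the propyl member's reaction energy less the methoxymethyl member's.

Putting the conductor-like model of acetonitrile in place of the gas phase shifts the methoxymethyl member's reaction energy by +0.9 kcal/mol and the propyl member's by +1.1 kcal/mol; with its sign, the difference is +3.1 kcal/mol before and +3.3 kcal/mol after the change, 0.2 kcal/mol apart.

The count for this class covers 133 pairs built from 123 reactions: the median shift of a reaction energy is 0.6 kcal/mol in size, the median change of a difference 0.5 kcal/mol; eight in ten differences change by 1.0 kcal/mol or less; of 91 pairs with a lower member in the gas phase, that member is still the lower in the conductor-like model of acetonitrile in 89, the other one in none, and the call is too close in 2; this pair was itself counted.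

Given a further pair from this class, no correction is applied: the difference in the gas phase is taken over in the conductor-like model of acetonitrile, and eight times out of ten that misses by 1.0 kcal/mol or less; in 89 of the 91 ranked pairs the lower member stays the same; one reaction energy alone shifts by 0.6 kcal/mol in the median, more than the 0.5 kcal/mol of a difference but short of double; whether the continuum model is right in itself, these counts do not say.

Carried over unchanged, this pair's difference would be off by 0.2 kcal/mol, within the 1.0 kcal/mol allowed; and the methoxymethyl member keeps the lower reaction energy from the gas phase to the conductor-like model of acetonitrile.

How often such an estimate holds was counted on some computed cases of the class; for further cases it may hold less often.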